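The bonds to make and break are on this drawing: `C[C@H]1[C@H](C[C@H](C[C@@H]2C1=CC[C@@H]2C)C(C)(C)O)[OH:8].O=[C:2]([n+:7]1cn(C)cc1)C.[O-:5][C:9](=O)C>>[O:8]([C:2](=O)C)[C@@H]1[C@@H](C2[C@@H](C[C@@H](C1)C(C)(O)C)[C@@H](C)CC=2)C.[OH:5][C:9](C)=O.c1[n:7]cn(c1)C`. O8-C2 forms and H8-O5 forms, while C2-N7 breaks and O8-H8 breaks. The step is an acyl transfer from an acyl imidazolium ion to an alcohol, with a carboxylate taking the proton.

What sits around these atoms? The substrate is a seven-membered ring fused to a five-membered ring. O8 is on a ring carbon, and the next ring carbon carries a methyl group. The substrate also has a second hydroxyl group, on a side-chain carbon with two methyl groups, and the drawing leaves that group alone. C2 is the carbonyl carbon of the acetyl methylimidazolium: it holds a methyl group, the carbonyl oxygen and N7, the ring nitrogen drawn with the positive charge. O5 is the acetate oxygen drawn with the negative charge, and it is bonded to C9.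

In the reactant, the bonds that break show C2-N7 measuring 1.45 Å at the start of the path and O8-H8 at 0.99 Å in the path's first minimum. At the transition state, how close do O8 and C2 stand, and where does H8 sit between O8 and O5? The computed saddle point has O8-C2 measuring 1.86 Å and H8-O5 at 1.16 Å and C2-N7 at 1.53 Å and O8-H8 at 1.25 Å. In the products, the new bonds show an O8-C2 length of 1.36 Å in the path's last minimum and H8-O5 at 0.98 Å at the product end of the path.

How much bond is there at the saddle point? For this question, bond orders are of Wiberg's kind, computed with GFN2-xTB. The bonds that form show a bond order of 0.42 for O8-C2 at the saddle point and a bond order of 0.47 for H8-O5. The bonds that break show a bond order of 0.81 for C2-N7 and a bond order of 0.36 for O8-H8. On the acetate side, the calculation returns a bond order of 1.24 for C9-O5.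

Now for the energy: the measure is gas-phase electronic energy, from the minimum at the start of the path; at the start of the path the molecules lie together as one complex. The energies and coordinates stem from a neural network potential, OrbMol v2. The potential approximates ωB97M-V with def2-TZVPD. Every electronic energy includes a correction from a small network taught on related steps at the potential's target DFT level. How high is the climb? The calculation gives an activation barrier of 15.5 kcal/mol. And what about the products? For the whole step, the computation yields a reaction energy of -12.2 kcal/mol from one end of the path to the other, the products staying together as one complex. Only one starting conformer and arrangement of the partners was followed. Electronic energies include no zero-point energy, while a hydrogen moves in this step. At the end of this path the imidazole has left the carbon; a shallow tetrahedral adduct on the way is not ruled out at the reference level.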